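Trust the drawing and nothing else for now: `CC[N+:6](=[CH2:8])[O-:4].C[C:7]#[C:9]c1cccnc1>>CC[N:6]1[CH2:8][C:7](C)=[C:9](c2cccnc2)[O:4]1`. On the left stands `CC[N+:6](=[CH2:8])[O-:4]`. Its nitrogen N6 carries an ethyl group and a formal positive charge; a double bond joins it to the methylene end C8 and a single bond to O4, which carries a formal negative charge. On the other side stands `C[C:7]#[C:9]c1cccnc1`. Here C7 and C9 are joined by a triple bond; C7 carries a methyl group and C9 a pyridine ring.

As drawn, from left to right, this step is a 1,3-dipolar cycloaddition of a nitrone to an alkyne.

Now the right-hand side: `CC[N:6]1[CH2:8][C:7](C)=[C:9](c2cccnc2)[O:4]1`. The product is drawn with a ring of five atoms. It runs from N6 through C8, C7, C9 and O4 back to N6, with the ethyl group on N6, the methyl group on C7 and the pyridine ring on C9. Two bonds form: C8-C7 is a new bond and O4-C9 is a new bond. C8-N6 drops to a single bond. C7 and C9 remain joined, drawn double in the ring, and N6 and O4 remain joined by a single bond.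

The drawing stops there. It gives no place for the transition state, no height and no sequence for the two new bonds. Those have to come from the calculation.

The level is B3LYP-D3(BJ)/def2-SVP in the gas phase, the energies are given in electronic energy and a barrier is counted from the complex of the two partners, unless something else is named. By bond order is meant the Wiberg bond order in the IAO basis, by charge the IAO charge.

Look at C8 and C7, and at O4 and C9: what distance separates each pair at the opening of the stretch in which the bonds change? Once 1% of the stretch of the path in which the bonds change lies behind, the electronic energy at B3LYP-D3(BJ)/def2-SVP in the gas phase has come to 8.6 kcal/mol above the complex of the two partners; C8-C7 measures 2.68 Å (bond order 0.05), O4-C9 measures 2.55 Å (0.05).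

Where, then, does the transition state lie? The transition state is reached at 39% of the stretch of the path in which the bonds change. And how far have the two forming bonds changed there? At the transition state the two forming bonds stand, on average, at 32% of their change in bond order; under 40% counts as early and over 60% as late, so it is early; the per cent of the stretch measures something else, the place on the way.

How high is it? The climb to it comes out as a 17.3 kcal/mol barrier above the complex of the two partners, in electronic energy at B3LYP-D3(BJ)/def2-SVP in the gas phase. Beside that barrier stands a 20.5 kcal/mol barrier above the complex of the two partners, in electronic energy at ωB97M-V/def2-TZVP//B3LYP-D3(BJ)/def2-SVP in the gas phase.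

Do C8-C7 and O4-C9 change together or one after the other? Along the path C8-C7 changes before O4-C9. At what place on the stretch is each of them half changed? C8-C7 is half changed at 45% of the stretch of the path in which the bonds change, and O4-C9 is half changed at 61% of that stretch. Along the path the bonds change in one stage.

Turn back to C8-C7 and O4-C9 once more: what lengths and bond orders do they show close to the end of the stretch? Once 97% of the stretch of the path in which the bonds change lies behind, the electronic energy at B3LYP-D3(BJ)/def2-SVP in the gas phase has come to 22.9 kcal/mol below the complex of the two partners; C8-C7 measures 1.53 Å (bond order 0.97), O4-C9 measures 1.48 Å (0.93).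

From the point at 97% of that stretch the energy has 15.2 kcal/mol yet to fall to the minimum at the product end of the path. The calculation gives a reaction energy of -38.1 kcal/mol between the minima at the two ends of the path, in electronic energy at B3LYP-D3(BJ)/def2-SVP in the gas phase.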